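Bonds, read from `CCO[C:5](=[CH2:8])[N-:6][N+:1]#[C:4]c1ccccc1>>CCO[C:5]1=[N:6][N:1]=[C:4](c2ccccc2)[CH2:8]1`: C4-C8 has to be made, which joins the two ends of the chain, and no bond has to be broken outright. The rest is a shift of multiple bonds along the chain.

The reactant is an open chain. Its methylene end, C8, is double-bonded to C5, and C5 is singly bonded to N6. N6 carries the formal negative charge and is joined to N1, which carries the formal positive charge and is triple-bonded to C4. C5 bears an ethoxy group through its oxygen, and C4 bears a phenyl ring. C8 bears two hydrogens and nothing else.

As the ends join, C5-C8 drops to a single bond and N6-C5 rises to a double bond, while C4-N1 goes from triple to double. The formal charges on N6 and N1 disappear.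

The product is a neutral five-membered ring with two neighbouring nitrogens and two carbon-nitrogen double bonds. In it, C8 is a ring methylene bonded to both C4 and C5.

We have computed 34 reactions of this reaction's class ourselves and counted them into a card (a summary in numbers, counted over reactions of one class); as drawn, each of them is a 1,5-electrocyclisation of an N-vinyl nitrile imine; all of them start from an N-vinyl nitrile imine with phenyl on the nitrile carbon and a group on the vinyl carbon that bears nitrogen. A barrier counts from the minimum at the reactant end of the path; all energies are electronic, at ωB97M-V/def2-TZVP//B3LYP-D3(BJ)/def2-SVP in the gas phase. The card's barriers have a median of 13.3 kcal/mol; eight of ten lie between 11.8 kcal/mol and 14.4 kcal/mol. Tried on its own members, each left out in turn, the median of the others misses the calculated barrier by 0.8 kcal/mol on the mean; 91% of these estimates lie within two kcal/mol. The other members' median gives this reaction 13.3 kcal/mol. Computed, this reaction's barrier comes to 11.1 kcal/mol. Of the card's barriers eight in ten fill a range, and this one lies under its lower end. The estimate is 2.2 kcal/mol too high; this miss is larger than the card's mean error, 0.8 kcal/mol. At the saddle point, for C4-C8 eight of ten of the card's reactions have 2.39 Å to 2.45 Å, the card estimates 2.41 Å, and the calculation gives 2.49 Å.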